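`CC(=O)/[CH:4]=[N+:2](\C)[CH2-:6].CO[C:8](C)=[CH2:7]`

An acetyl group sits on C4 of the azomethine ylide, next to N2, which bears a methyl group and the formal positive charge; C6, at the other end of the ylide, is a methylene carbon with the formal negative charge. In the alkene, C8 carries a methoxy group and a methyl group, and C7 is the methylene end of the double bond C8-C7. The reaction as drawn is `CC(=O)/[CH:4]=[N+:2](\C)[CH2-:6].CO[C:8](C)=[CH2:7]>>CO[C@@:8]1(C)[C@@H:4](C(C)=O)[N:2](C)[CH2:6][CH2:7]1`. The step drawn here, read from left to right, is a 1,3-dipolar cycloaddition of an azomethine ylide to an alkene. Two bonds form: C4-C8 joins the acetyl-bearing carbon of the ylide to the substituted carbon of the alkene, and C6-C7 joins the methylene carbon of the ylide to the methylene end of the alkene. C8-C7 drops to a single bond. The carbon-nitrogen double bond of the ylide is drawn as a single bond in the product, where N2 is a neutral amine nitrogen and neither formal charge remains. The product ring has five atoms, with C4 and C8 as stereocentres. The transition state is exo, the reference group being the methyl group on C8, and s-cis at the carbonyl group on C4. Barriers are told in electronic energy, at B3LYP-D3(BJ)/def2-SVP; a barrier is counted from the separated molecules; the geometries are those optimised in the gas phase, and a solvent model enters by single-point energies on them. For this step a barrier of 4.8 kcal/mol in the gas phase stands beside one of 5.7 kcal/mol in a conductor-like polarizable continuum model of toluene; that makes a shift of +0.9 kcal/mol. Among the steps counted for the class, 168 in all, the barrier shifts by a median of +1.3 kcal/mol, in eight of ten steps by +0.9 kcal/mol to +1.9 kcal/mol; this step does not belong to those counted and lies at the lower edge of that span. Where a further step of this class comes in, the barrier in the gas phase plus 1.3 kcal/mol serves as the estimate of the one in the conductor-like model of toluene; the margin that goes with the estimate is 0.6 kcal/mol (so far does the span reach from its median); that margin is on the change of medium alone. On the present step 4.8 kcal/mol plus 1.3 kcal/mol comes out at 6.1 kcal/mol, and the calculation in the conductor-like model of toluene has 5.7 kcal/mol; the gap, 0.4 kcal/mol, lies inside the margin; the barrier in the gas phase, left as it is, lies 0.9 kcal/mol from the value computed in the conductor-like model of toluene.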